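Start at the reactant end of the path, with the two partners as drawn. On one side stands `[CH2:6]=[S+:1][O-:2]`: a methylene carbon, C6, double-bonded to a sulfur, S1, which carries the formal positive charge and is joined to an oxygen, O2, with the formal negative charge. On the other side stands `FC(F)(F)c1ccc([C:8]#[CH:7])cc1`: a benzene ring with a trifluoromethyl group para to the alkyne, where C8 is the alkyne carbon on the ring and C7 is the end carbon with its hydrogen. The whole step, written out with labels, is `[CH2:6]=[S+:1][O-:2].FC(F)(F)c1ccc([C:8]#[CH:7])cc1>>FC(F)(F)c1ccc([C:8]2=[CH:7][O:2][S:1][CH2:6]2)cc1`. The step drawn here, read from left to right, is a 1,3-dipolar cycloaddition of a sulfine (a thiocarbonyl oxide) to an alkyne.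

Now read the drawing as anyone planning to make this ring would. Two bonds form: C6-C8 and O2-C7. The three atoms C6, S1 and O2 stay joined in a chain, and the two ends of that chain close onto the two alkyne carbons, so the product `FC(F)(F)c1ccc([C:8]2=[CH:7][O:2][S:1][CH2:6]2)cc1` has a ring of five atoms: C8, C7, O2, S1 and C6. C6-S1 drops to a single bond. C8-C7 drops from a triple to a double bond, and the benzene ring stays on C8. Lengths and energies for these bonds have to come from the calculation.

The bond orders are of Wiberg's kind, in the IAO basis. Barriers are counted from the complex of the two partners; unless something else is named they are given in electronic energy, in the gas phase, at B3LYP-D3(BJ)/def2-SVP. In the calculation, the pairs of atoms to watch are C6 with C8 and O2 with C7, and at 1% of the stretch of the path in which the bonds change the electronic energy at B3LYP-D3(BJ)/def2-SVP in the gas phase is 10.6 kcal/mol above the complex of the two partners, with C6-C8 at 2.71 Å (bond order 0.05), O2-C7 at 2.37 Å (0.08).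

Where on the path does the transition state lie? The transition state comes at 34% of the stretch of the path in which the bonds change, and judged by how far the bond changes have come, the transition state is early.

How high does that point stand? The calculation finds a barrier in electronic energy above the complex of the two partners at B3LYP-D3(BJ)/def2-SVP in the gas phase that comes to 20.2 kcal/mol. Beside it stands a barrier in electronic energy above the complex of the two partners at ωB97M-V/def2-TZVP//B3LYP-D3(BJ)/def2-SVP in the gas phase that comes to 27.5 kcal/mol.

Now for the two new bonds. Do C6-C8 and O2-C7 change together or one after the other? O2-C7 and C6-C8 are about equally far along at the transition state. Along the path, C6-C8 is half changed at 48% of the stretch of the path in which the bonds change, and O2-C7 is half changed at 48% of that stretch.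

How many stages does the path have? The path has a single stage.

Look once more at C6-C8 and O2-C7, this time toward the far side of the stretch: at 96% of the stretch of the path in which the bonds change the electronic energy at B3LYP-D3(BJ)/def2-SVP in the gas phase is 42.0 kcal/mol below the complex of the two partners, with C6-C8 at 1.59 Å (bond order 0.96), O2-C7 at 1.40 Å (1.05). At 96% of that stretch the path is not yet at its end: the energy there lies 16.7 kcal/mol above the minimum at the product end of the path. The calculation gives a reaction energy of -58.7 kcal/mol in electronic energy between the minima at the two ends of the path at B3LYP-D3(BJ)/def2-SVP in the gas phase. The def2-SVP basis is too small for the bonds of oxidised sulfur. B3LYP-D3(BJ)/def2-SVP puts this step's reaction energy too low: on the same geometries ωB97M-V/def2-TZVP gives -47.6 kcal/mol.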